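`C[C:5](C)=[N+:7](c1c(F)c(F)c(F)c(F)c1F)[BH3-:1]>>C[CH:5](C)[N:7](c1c(F)c(F)c(F)c(F)c1F)[BH2:1]`

`CC(C)[N+:7]([BH3-:1])=[C:5](C)C>>CC(C)[N:7]([BH2:1])[CH:5](C)C`

The pair shown is made of two reactions of a single class: from left to right as drawn, a hydride shift from boron to carbon in the Lewis adduct of a borane and an imine each time.

The single change between the two structures is the group on N7: a pentafluorophenyl group in the pentafluorophenyl member, an isopropyl group in the isopropyl member. In each member, one molecule stands on the left-hand side and one on the right-hand side. On the left, N7 carries a formal positive charge and is joined to C5 by a double bond, while B1 carries a formal negative charge and holds three hydrogens, one of them H1. On the right, both formal charges are gone, B1 holds two hydrogens, and C5 carries the former H1. The bond that the right-hand side has and the left-hand side has not is C5-H1, which forms. B1-H1 breaks, and C5-N7 drops to a single bond. The changed group is attached to N7 on both sides of each reaction, through a ring carbon in the pentafluorophenyl member and through the central carbon of the isopropyl group in the isopropyl member. N7 is an atom whose bond to C5 changes, and the group therefore sits on such an atom. The five fluorines of the ring and the two methyl groups of the isopropyl group stand further off.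

Lower means further towards the negative; at 1.0 kcal/mol or less apart, two reaction energies are too close to call; right-hand side less left-hand side, taken between the reactant and the product, each at its lowest located minimum: that is either member's reaction energy; the same structures, those optimised in the gas phase, are used in both media; the level B3LYP-D3(BJ)/def2-SVP and electronic energy are common to the four reaction energies.

In the gas phase, -27.0 kcal/mol is computed as the reaction energy of the pentafluorophenyl member, -23.5 kcal/mol as that of the isopropyl member: the pentafluorophenyl member is lower in reaction energy by 3.5 kcal/mol.

For the reaction energy in a conductor-like polarizable continuum model of acetonitrile the calculation returns -19.8 kcal/mol for the pentafluorophenyl member and -16.9 kcal/mol for the isopropyl member: the pentafluorophenyl member is lower in reaction energy by 2.9 kcal/mol.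

Run the isopropyl member's reaction forwards and the pentafluorophenyl member's backwards, on paper: the energy of that exchange is the isopropyl member's reaction energy less the pentafluorophenyl member's.

Between the gas phase and the conductor-like model of acetonitrile the shifts in reaction energy are +7.2 kcal/mol for the pentafluorophenyl member, +6.6 kcal/mol for the isopropyl member; with its sign, the difference is +3.5 kcal/mol before and +2.9 kcal/mol after the change, 0.6 kcal/mol apart.

From 80 reactions of this class 115 pairs were formed and counted: 0.6 kcal/mol is the median size of a difference's change, 5.5 kcal/mol that of a reaction energy's shift; in eight pairs out of ten the change is 1.0 kcal/mol or less; a lower member is named in the gas phase in 79 pairs; in the conductor-like model of acetonitrile that member stays lower in 69, gives way in none, and the call is too close in 10; this pair is part of that count.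

If a further pair from the class is to be judged, take the difference as it stands in the gas phase and use that value in the conductor-like model of acetonitrile: eight pairs out of ten stay within 1.0 kcal/mol; the lower member stays the lower in 69 of 79 pairs that can be ranked; the 0.6 kcal/mol of a difference compares with 5.5 kcal/mol for a reaction energy on its own: at least double; whether the continuum model is right in itself, these counts do not say.

The rule, applied to this pair, misses by 0.6 kcal/mol, within the 1.0 kcal/mol allowed; in the gas phase as in the conductor-like model of acetonitrile, the lower reaction energy belongs to the pentafluorophenyl member.

How often such an estimate holds was counted on some computed cases of the class; for further cases it may hold less often.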